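Let us put `O=[CH:8][C@@H:9](O)[C:1](=O)[OH:6]` on the board and read what surrounds the reacting atoms. C9 is the central carbon. It carries a hydroxyl group, the aldehyde carbon C8 and the carboxyl carbon C1. C1 carries its own carbonyl oxygen and the hydroxyl oxygen O6. C8 carries a carbonyl oxygen and a hydrogen. So C8, C9, C1 and O6 are linked in a chain, and the two ends of that chain, C8 and O6, are unbonded in the reactant.

Now the products, `O=[C:1]=[CH:9]O` and `O=[CH:8][OH:6]`. O6 has left C1 and sits on C8, with its hydrogen still on it, and that fragment is formic acid. What remains is a hydroxyketene built from C1 and C9. Reading the change bond by bond: C8-O6 forms, C9-C8 breaks, C1-O6 breaks, and C9-C1 rises to a double bond. The four reacting atoms close a ring of four at the transition state.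

What do we want to know? Where do the atoms stand at the start of the stretch in which the bonds change, and what is the energy there? Where on that stretch does the transition state lie? How high is the barrier? Does the path run in one stage or in several? And how do the three bonds look once the top is passed?

Two conventions go on the board at this point. For the energies, unless something else is named, an energy here is an electronic energy at B3LYP-D3(BJ)/def2-SVP in the gas phase, and a barrier is counted from the minimum at the reactant end of the path. For the bonding, the bond orders are of Wiberg's kind, in the IAO basis and the charges are IAO charges.

We begin at the reactant end and look at the gap between C8 and O6, and at the two bonds that hold C8 and O6 to the rest of the molecule. The calculation finds that at 1% of the stretch of the path in which the bonds change the electronic energy at B3LYP-D3(BJ)/def2-SVP in the gas phase is 14.3 kcal/mol above the minimum at the reactant end of the path, with C8-O6 at 2.32 Å (bond order 0.04), C9-C8 at 1.64 Å (0.86), C1-O6 at 1.36 Å (1.05).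

Next we ask for the top. According to the calculation, the transition state lies at 58% of the stretch of the path in which the bonds change. As for its character, judged by how far the bond changes have come, the transition state is central. For the height, the calculation gives a 64.5 kcal/mol barrier in electronic energy above the minimum at the reactant end of the path at B3LYP-D3(BJ)/def2-SVP in the gas phase. With the second functional on the same geometries it gives a 68.3 kcal/mol barrier in electronic energy above the minimum at the reactant end of the path at ωB97M-V/def2-TZVP//B3LYP-D3(BJ)/def2-SVP in the gas phase.

On the shape of the profile, the path has a single stage.

For the pace of each bond we take the three midpoints as the calculation places them. C9-C8 reaches half of its change at 47% of the stretch of the path in which the bonds change. C8-O6 reaches half of its change at 55% of that stretch, and C1-O6 reaches half of its change at 56% of that stretch.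

What is left is the product side of the top. There we look at the same three distances again, with the formic acid fragment and the ketene fragment in mind. The calculation finds that at 76% of the stretch of the path in which the bonds change the electronic energy at B3LYP-D3(BJ)/def2-SVP in the gas phase is 58.0 kcal/mol above the minimum at the reactant end of the path, with C8-O6 at 1.46 Å (bond order 0.84), C9-C8 at 2.35 Å (0.14), C1-O6 at 1.95 Å (0.25).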